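The forecaster thought of the trade of bonds at once on seeing `CS[C:6]([O:5][CH2:8][C:1](c1ccco1)=[CH2:2])=[S:3]>>CS[C:6](=[O:5])[S:3][CH2:2][C:1](c1ccco1)=[CH2:8]`.

As drawn, from left to right, this step is a concerted [3,3] rearrangement of an O-allylic thiono compound to the S-allylic thiolo compound.

The drawing can be read atom by atom. S3 is double-bonded to C6, and C6 also carries O5 and the methylsulfanyl group. O5 links C6 to C8, and C8 is joined to C1. C1 carries the furan ring and a double bond to C2. The reacting ring runs through S3, C6, O5, C8, C1 and C2. S3-C2 is the new bond and O5-C8 breaks. C6-O5 rises to a double bond and S3-C6 drops to a single bond. C8-C1 rises to a double bond and C1-C2 drops to a single bond. The furan ring and the methylsulfanyl group stay as drawn on both sides.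

What should this trade do to the position of the transition state? The forecaster reasoned that a thione carbon-sulfur double bond would give way to a carbonyl. It reasoned that the weak allylic carbon-oxygen bond would be exchanged for an allylic carbon-sulfur bond. A shift that runs strongly downhill should have a transition state closer to reactant than to product. The forecaster concluded that the transition state would be early.

What should that mean for the two bonds that form and break? The forecaster expected O5-C8 to be only moderately stretched at the saddle point. S3-C2 should still be long there, since so large an atom as sulfur would begin to bond from far away.

How high should the climb be? The forecaster argued that the furan ring on C1 would lower the barrier through the partial allylic character of the allyl carbons, a reason that is probably mistaken, since a group on the middle carbon of an allyl unit does little to stabilise that character. The forecaster reasoned that the boat would push the barrier up through eclipsing along the forming ring. Repulsion between the lone pairs of the two heteroatoms should add to that.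

What does the calculation make of O5-C8? The path opens with O5-C8 at 1.44 Å at the reactant end of the path. The optimised saddle point has O5-C8 at 1.88 Å at the transition state. The forecast of 1.95 Å for O5-C8 is 0.07 Å longer than the calculated value and counts as a hit.

And S3-C2? The path closes with S3-C2 at 1.84 Å at the product end of the path. The structure at the saddle point shows S3-C2 at 2.55 Å at the transition state. The forecast of 2.55 Å for S3-C2 is exactly the calculated value and counts as a hit.

What motion carries the molecule across the saddle point? The structure there has a single imaginary frequency of 445i cm-1. O5-C8 makes up 81% of the stretching of the two forming and breaking bonds in the imaginary mode, and S3-C2 makes up 19% of the stretching of the two forming and breaking bonds in the imaginary mode. The path runs in one stage.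

How high is the climb, and where does the step end? Barriers are counted from the reactant at its lowest located minimum; unless something else is named they are given in free energy (low modes after Grimme, 1 atm), in the gas phase, at ωB97M-V/def2-TZVP//B3LYP-D3(BJ)/def2-SVP. This step's numbers are for its boat transition state. Between the two sides the calculation places a reaction energy of -17.0 kcal/mol in free energy (low modes after Grimme, 1 atm) between the separate, relaxed molecules of the two sides at ωB97M-V/def2-TZVP//B3LYP-D3(BJ)/def2-SVP in the gas phase. For the climb itself it gives a 28.6 kcal/mol barrier in free energy (low modes after Grimme, 1 atm) above the reactant at its lowest located minimum at ωB97M-V/def2-TZVP//B3LYP-D3(BJ)/def2-SVP in the gas phase. The blind forecast of 28.0 kcal/mol for the barrier in free energy (low modes after Grimme, 1 atm) above the reactant at its lowest located minimum at ωB97M-V/def2-TZVP//B3LYP-D3(BJ)/def2-SVP in the gas phase lies 0.6 kcal/mol under the calculated value and counts as a hit.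

What do the bonds look like at the top? The bond orders are of Wiberg's kind, in the IAO basis and the charges are IAO charges, at B3LYP-D3(BJ)/def2-SVP. The two bonds that form and break appear as S3-C2 with a bond order of 0.32 at the transition state and O5-C8 with a bond order of 0.45. At C6 the structure has C6-O5 with a bond order of 1.40 and S3-C6 with a bond order of 1.38. At C1 it has C8-C1 with a bond order of 1.29 and C1-C2 with a bond order of 1.48.

And the charges on the two heteroatoms of the ring? For the oxygen the path runs from O5 with a charge of -0.29 e at the reactant end of the path to O5 with a charge of -0.38 e at the transition state. For the sulfur it runs from S3 with a charge of -0.20 e at the reactant end of the path to S3 with a charge of -0.16 e at the transition state.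

How far have the two bonds come at the saddle point? S3-C2 stands at 33% of its change in bond order, and O5-C8 stands at 50% of its change in bond order. On average the two forming and breaking bonds stand at 42% of their change in bond order. The pair of them has a synchronicity of 0.80 at the transition state.

That leaves the place of the saddle point on the path. The blind forecast that the transition state would be early does not hold: the saddle point is central.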